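`C[Si](C)(C)/[CH:1]=[CH:9]\[O:3][CH2:8][CH:4]=[CH2:7]`

As drawn, the trimethylsilyl group sits directly on C1, one end of a carbon-carbon double bond, and the other end of that double bond, C9, carries the ether oxygen O3. Across the double bond the trimethylsilyl group and O3 stand cis. O3 is bonded on its other side to the methylene carbon C8, and from C8 the allyl chain runs on to C4 and the terminal methylene carbon C7. The substrate is an allyl vinyl ether with a silicon substituent at the vinyl terminus, and the step under discussion is its Claisen rearrangement: `C[Si](C)(C)/[CH:1]=[CH:9]\[O:3][CH2:8][CH:4]=[CH2:7]>>C[Si](C)(C)[C@H:1]([CH2:7][CH:4]=[CH2:8])[CH:9]=[O:3]`.

The labels on the two sides of the arrow state which connections change. The two ends of the chain are joined: C1-C7 forms. O3-C8 breaks, so the allyl unit leaves the oxygen and is attached to carbon by its opposite end. C9-O3 rises to a double bond, and C9 is an aldehyde carbon in the product. C8-C4 rises to a double bond, which leaves C8 as the terminal methylene carbon of the new vinyl end. C1-C9 drops to a single bond, and C4-C7 drops to a single bond as well. One bond therefore forms and one breaks, while four others change their order. The trimethylsilyl group stays on C1, and no bond to silicon changes. In the product C1 bears four different substituents: hydrogen, the trimethylsilyl group, the allyl chain through C7 and the aldehyde carbon C9. It is drawn with one configuration. The drawings fix connectivity and say nothing about the height of the barrier. At the saddle point that links the two ends of the path, the reacting atoms C1, C9, O3, C8, C4 and C7 form a ring of six atoms, in a chair.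

Each number in a solvent rests on single points at the gas-phase geometries, in electronic energy at B3LYP-D3(BJ)/def2-SVP, and is set against the gas phase; the barrier is counted from the minimum at the reactant end of the path; up to 0.5 kcal/mol counts as about the same. For this chair saddle point the calculation gives a barrier of 27.4 kcal/mol in the gas phase. For acetonitrile, the conductor-like model lowers the barrier by 0.7 kcal/mol; SMD lowers it by 0.9 kcal/mol. For toluene, the conductor-like model lowers the barrier by 0.4 kcal/mol; SMD lowers it by 0.7 kcal/mol: the first counts as about the same as in the gas phase. In the conductor-like model the barrier comes out about the same in acetonitrile and in toluene: 0.3 kcal/mol apart. By charge is meant the IAO charge. The labelled atoms are, as drawn, the vinyl carbons C1 and C9, the ether oxygen O3 and the allyl carbons C8, C4 and C7: at them C1-C7 forms, O3-C8 breaks, C9-O3 and C8-C4 rise to double bonds, and C1-C9 and C4-C7 drop to single bonds. At the transition state the labelled atoms bear 0.13 e more charge, signs aside, than at the reactant end of the path. Of every 100 steps computed alike whose labelled atoms bear over 0.10 e more charge, signs aside, at the transition state, acetonitrile in the conductor-like model lowers the barrier in 64, leaves it about the same in 20 and raises it in 16: this step is one of the 64 with the lower barrier; in SMD acetonitrile lowers this step's barrier.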